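`CC(C)/[C:1](C)=[S+:6]/[O-:4].FC(F)(F)[C:5]#[CH:7]`

The question asks how large the barrier of this one saddle point is at each of five levels, all of them using the same set of optimised structures.

The ring in which the bonds change has five atoms at the saddle point, C1, S6, O4, C7 and C5, and the reaction is `CC(C)/[C:1](C)=[S+:6]/[O-:4].FC(F)(F)[C:5]#[CH:7]>>CC(C)[C@:1]1(C)[S:6][O:4][CH:7]=[C:5]1C(F)(F)F`. The step drawn here, read from left to right, is a 1,3-dipolar cycloaddition of a sulfine (a thiocarbonyl oxide) to an alkyne. C1 carries a methyl and an isopropyl group and is double-bonded to S6, which bears the formal positive charge and holds O4 with the formal negative charge. In the alkyne, C5 carries the trifluoromethyl group and C7 carries the hydrogen. Two bonds form, C1-C5 and O4-C7. C1-S6 drops to a single bond, and the triple bond C5-C7 drops to a double bond.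

The saddle point and the minima on both sides were optimised at B3LYP-D3(BJ)/def2-SVP, and each other level is a single point on those structures. What does each change of level do to the barrier, how high does the barrier then stand, and what becomes of the reaction energy? The level is B3LYP-D3(BJ)/def2-SVP in the gas phase and the energies are given in electronic energy, unless something else is named; a barrier is counted from the separated molecules.

Take the dispersion term of the optimised structures' own level: at B3LYP-D3(BJ)/def2-SVP, in electronic energy, the D3(BJ) dispersion term lowers the barrier, counted from the separated molecules, by 9.1 kcal/mol. For the next single point, in electronic energy in the gas phase, the change from B3LYP-D3(BJ)/def2-SVP to M06-2X/6-31G(d)//B3LYP-D3(BJ)/def2-SVP raises the barrier, counted from the separated molecules, by 2.6 kcal/mol. For the one after it, in electronic energy in the gas phase, the change from B3LYP-D3(BJ)/def2-SVP to M06-2X/6-311+G(d,p)//B3LYP-D3(BJ)/def2-SVP raises the barrier, counted from the separated molecules, by 5.3 kcal/mol. For the remaining single point, in electronic energy in the gas phase, the change from B3LYP-D3(BJ)/def2-SVP to ωB97X-D/6-311+G(d,p)//B3LYP-D3(BJ)/def2-SVP raises the barrier, counted from the separated molecules, by 8.7 kcal/mol.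

How high, then, is the barrier in each case? The optimisation itself arrives at an 8.3 kcal/mol barrier in electronic energy above the separated molecules at B3LYP-D3(BJ)/def2-SVP in the gas phase. The first single point gives a 17.4 kcal/mol barrier in electronic energy above the separated molecules at B3LYP/def2-SVP//B3LYP-D3(BJ)/def2-SVP in the gas phase. Then comes a 10.8 kcal/mol barrier in electronic energy above the separated molecules at M06-2X/6-31G(d)//B3LYP-D3(BJ)/def2-SVP in the gas phase. The next entry in the series is a 13.6 kcal/mol barrier in electronic energy above the separated molecules at M06-2X/6-311+G(d,p)//B3LYP-D3(BJ)/def2-SVP in the gas phase. The series closes with a 17.0 kcal/mol barrier in electronic energy above the separated molecules at ωB97X-D/6-311+G(d,p)//B3LYP-D3(BJ)/def2-SVP in the gas phase.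

What of the step as a whole, from the two separate reactants to the ring product? The optimised minima carry a reaction energy in electronic energy between the separate, relaxed molecules of the two sides at B3LYP-D3(BJ)/def2-SVP in the gas phase that comes to -69.1 kcal/mol. The first single point on those minima gives a reaction energy in electronic energy between the separate, relaxed molecules of the two sides at B3LYP/def2-SVP//B3LYP-D3(BJ)/def2-SVP in the gas phase that comes to -59.8 kcal/mol. Then comes a reaction energy in electronic energy between the separate, relaxed molecules of the two sides at M06-2X/6-31G(d)//B3LYP-D3(BJ)/def2-SVP in the gas phase that comes to -73.5 kcal/mol. The next entry is a reaction energy in electronic energy between the separate, relaxed molecules of the two sides at M06-2X/6-311+G(d,p)//B3LYP-D3(BJ)/def2-SVP in the gas phase that comes to -66.4 kcal/mol. The series closes with a reaction energy in electronic energy between the separate, relaxed molecules of the two sides at ωB97X-D/6-311+G(d,p)//B3LYP-D3(BJ)/def2-SVP in the gas phase that comes to -63.1 kcal/mol. Outside that comparison, ωB97M-V/def2-TZVP, which benchmarks usually find more accurate, gives this step a barrier of 19.5 kcal/mol and a reaction energy of -56.1 kcal/mol on the same geometries.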